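Look first at the two molecules as drawn. The diene `Br/[CH:4]=[CH:5]/[CH:1]=[CH2:2]` has a bromine on C4 at one end and a bare methylene end at C2, and C5 and C1 are its two inner carbons. The dienophile `C[C:3](C)=[CH:9]C=O` has two methyl groups on C3 and a formyl group on C9. Each end of the diene can meet either end of the dienophile, and that gives the fork.

Two pairings are open. In the ortho pairing, drawn as `Br/[CH:4]=[CH:5]/[CH:1]=[CH2:2].C[C:3](C)=[CH:9]C=O>>C[C:3]1(C)[CH2:2][CH:1]=[CH:5][C@H:4](Br)[C@H:9]1C=O`, C2-C3 and C4-C9 form. In the meta pairing, drawn as `Br/[CH:4]=[CH:5]/[CH:1]=[CH2:2].C[C:3](C)=[CH:9]C=O>>C[C:3]1(C)[C@@H:4](Br)[CH:5]=[CH:1][CH2:2][C@H:9]1C=O`, C2-C9 and C4-C3 form. Either way two bonds form, and the reacting atoms make a ring of six atoms at the transition state. In every path C1-C5 rises to a double bond, while C2-C1 and C5-C4 drop to single bonds. The double bond between C3 and C9 drops to a single bond as well. The drawn products differ in what stands beside what: the exo ortho product `C[C:3]1(C)[CH2:2][CH:1]=[CH:5][C@H:4](Br)[C@H:9]1C=O` joins C4 to C9, and the endo meta product `C[C:3]1(C)[C@@H:4](Br)[CH:5]=[CH:1][CH2:2][C@H:9]1C=O` joins C4 to C3. Each pairing also goes by two names, set by the formyl group: endo when it points towards the diene's two inner carbons, exo when it points away from them. That makes four paths from the same two molecules.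

The forecaster reasoned that the aldehyde group would make C3 the most electron-poor end of the dienophile. It reasoned that the bromine on C4 would enlarge the reactivity at C2. The forecaster judged that C2 with C3 and C4 with C9 would be the best electronic match. It thought that the two methyl groups on C3 would badly hinder the approach of C4 in the meta paths. The forecaster expected that both ortho paths would lie below both meta paths. It reasoned that the aldehyde would gain some stabilization in the endo shape, and that endo would edge out exo in each pair. The forecaster expected that the barriers would rise from endo ortho through exo ortho and endo meta to exo meta.

The setting, unless another is named: electronic energy, ωB97M-V/def2-TZVP//B3LYP-D3(BJ)/def2-SVP, the gas phase, with a barrier measured from the separated molecules.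

On the four barriers, the blind forecast that the barriers would rise in the order the endo ortho path, the exo ortho path, the endo meta path and the exo meta path stays open: the calculation does not settle it: in rising order of the barrier in electronic energy above the separated molecules at ωB97M-V/def2-TZVP//B3LYP-D3(BJ)/def2-SVP in the gas phase: the exo ortho path, 20.9 kcal/mol, and the endo ortho path, 21.2 kcal/mol, and the endo meta path, 21.3 kcal/mol, and the exo meta path, 21.6 kcal/mol, about the same.

Now the two ortho paths alone: the barrier in electronic energy above the separated molecules at ωB97M-V/def2-TZVP//B3LYP-D3(BJ)/def2-SVP in the gas phase of the endo ortho path and that of the exo ortho path lie 0.3 kcal/mol apart, which counts as about the same. The exo ortho path and the endo ortho path lie too close to name a winner. Across the pairings, the barrier in electronic energy above the separated molecules at ωB97M-V/def2-TZVP//B3LYP-D3(BJ)/def2-SVP in the gas phase of the endo meta path and that of the exo ortho path lie 0.4 kcal/mol apart, which counts as about the same. The whole series spans a range of 0.7 kcal/mol between the lowest and the highest value of the barrier in electronic energy above the separated molecules at ωB97M-V/def2-TZVP//B3LYP-D3(BJ)/def2-SVP in the gas phase in the series.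

What do the four transition states look like, then? All four are s-cis, with the oxygen of the carbonyl group on C9 on the same side of its bond to C9 as the double bond between C3 and C9. The next thing to read is the pair of forming bonds in each structure, starting with the ortho paths. C2-C3 at the transition state of the exo ortho path, 2.05 Å, is shorter than C4-C9, 2.48 Å, and C2-C3 at the transition state of the endo ortho path, 2.04 Å, is shorter than C4-C9, 2.48 Å. The meta paths come next. C2-C9 at the transition state of the endo meta path, 2.25 Å, and C4-C3, 2.26 Å, are about the same, and C2-C9 at the transition state of the exo meta path, 2.25 Å, and C4-C3, 2.25 Å, are about the same.

How far have these bonds come? By bond order is meant the Wiberg bond order in the IAO basis, at B3LYP-D3(BJ)/def2-SVP. At the transition state of the exo ortho path, C2-C3 is further along than C4-C9, and at the transition state of the endo ortho path, C4-C9 is less advanced than C2-C3. For the meta paths, C4-C3 and C2-C9 are about equally far along at the transition state of the endo meta path, and C4-C3 and C2-C9 are about equally far along at the transition state of the exo meta path.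

Averaging over each pair of bonds gives one figure per path. In the ortho pairing, the two forming bonds have made 37% of their change in bond order on average at the transition state of the exo ortho path, and the two forming bonds have made 38% of their change in bond order on average at the transition state of the endo ortho path. In the meta pairing, the two forming bonds have made 35% of their change in bond order on average at the transition state of the endo meta path, and the two forming bonds have made 36% of their change in bond order on average at the transition state of the exo meta path. The transition state is early in all four paths.

How evenly do the two bonds form in each path? Setting the four side by side, in rising order of the synchronicity at the transition state: the endo ortho path, 0.68, and the exo ortho path, 0.72, about the same; the endo meta path, 0.97, and the exo meta path, 0.97, about the same.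

What about the products? The exo ortho path has a reaction energy on the exo ortho path of -43.9 kcal/mol in electronic energy between the separate, relaxed molecules of the two sides at ωB97M-V/def2-TZVP//B3LYP-D3(BJ)/def2-SVP in the gas phase. The endo ortho path has a reaction energy on the endo ortho path of -43.0 kcal/mol in electronic energy between the separate, relaxed molecules of the two sides at ωB97M-V/def2-TZVP//B3LYP-D3(BJ)/def2-SVP in the gas phase. The endo meta path has a reaction energy on the endo meta path of -43.5 kcal/mol in electronic energy between the separate, relaxed molecules of the two sides at ωB97M-V/def2-TZVP//B3LYP-D3(BJ)/def2-SVP in the gas phase. The exo meta path has a reaction energy on the exo meta path of -44.5 kcal/mol in electronic energy between the separate, relaxed molecules of the two sides at ωB97M-V/def2-TZVP//B3LYP-D3(BJ)/def2-SVP in the gas phase.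

The level used for the geometries has barriers of its own, and a reader can lay them beside the four above. The exo ortho path shows a barrier of 14.9 kcal/mol in electronic energy above the separated molecules at B3LYP-D3(BJ)/def2-SVP in the gas phase on the exo ortho path. The endo ortho path shows a barrier of 15.4 kcal/mol in electronic energy above the separated molecules at B3LYP-D3(BJ)/def2-SVP in the gas phase on the endo ortho path. The endo meta path shows a barrier of 15.2 kcal/mol in electronic energy above the separated molecules at B3LYP-D3(BJ)/def2-SVP in the gas phase on the endo meta path. The exo meta path shows a barrier of 15.6 kcal/mol in electronic energy above the separated molecules at B3LYP-D3(BJ)/def2-SVP in the gas phase on the exo meta path.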